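The forecaster could see the structures, the bonds that change, the level and the medium, and it could see no number of the calculation. The reaction as drawn is `[CH:3]#[N+:7][NH-:6].Fc1cccc(C[C:9]#[CH:8])c1>>Fc1cccc(C[c:9]2[cH:3][n:7][nH:6][cH:8]2)c1`. As drawn, from left to right, this step is a 1,3-dipolar cycloaddition of a nitrile imine to an alkyne. Partner A is `[CH:3]#[N+:7][NH-:6]`, which bears C3, N6 and N7, and partner B is `[CH:8]#[C:9]Cc1cccc(F)c1`, which bears C8 and C9. In partner A, C3 carries one hydrogen and a triple bond to N7, N7 bears the positive formal charge, and N6 bears the negative formal charge and a hydrogen. In partner B, C8 is the terminal alkyne carbon with its hydrogen, and C9 is the internal alkyne carbon, joined through a methylene to a benzene ring with fluorine meta to that methylene. Two bonds form, C3-C9 and N6-C8, and a five-membered ring closes through C3, N7, N6, C8 and C9. In the product, N6 keeps its hydrogen and the methylene arm stands on C9.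

The forecaster judged partner A to be a high-energy and highly reactive dipole with a small frontier-orbital gap to a simple alkyne. It reasoned that the methylene would limit the fluorinated ring to a mild inductive pull, which should scarcely alter the alkyne or the barrier. The forecaster expected a low barrier above the complex of the two partners. The forecaster argued that closing the ring should release much energy, and it expected an early transition state with both new bonds still long. It reasoned that the carbon end of partner A would bend more readily and that a carbon-carbon contact would be stronger at a given distance, so C3-C9 should be somewhat shorter than N6-C8 at the transition state.

The energies come next. Unless something else is named, barriers are counted from the complex of the two partners and given in electronic energy with zero-point energy, in the gas phase, at ωB97M-V/def2-TZVP//B3LYP-D3(BJ)/def2-SVP. The calculation gives a 14.0 kcal/mol barrier in electronic energy with zero-point energy above the complex of the two partners at ωB97M-V/def2-TZVP//B3LYP-D3(BJ)/def2-SVP in the gas phase. The blind forecast of 11.0 kcal/mol for the barrier in electronic energy with zero-point energy above the complex of the two partners at ωB97M-V/def2-TZVP//B3LYP-D3(BJ)/def2-SVP in the gas phase turned out 3.0 kcal/mol too low. The overall balance of the step is a reaction energy of -99.0 kcal/mol in electronic energy with zero-point energy between the minima at the two ends of the path at ωB97M-V/def2-TZVP//B3LYP-D3(BJ)/def2-SVP in the gas phase. On the frontier orbitals, the gap from the HOMO of partner A to the LUMO of partner B at B3LYP-D3(BJ)/def2-SVP, 6.0 eV, and the gap from the HOMO of partner B to the LUMO of partner A at B3LYP-D3(BJ)/def2-SVP, 6.1 eV, are about the same. The path has a single stage.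

The saddle point itself is the next structure to examine. The optimised geometry has a C3-C9 distance of 2.32 Å at the transition state. The forecast of 2.25 Å for C3-C9 turned out 0.07 Å too short, which counts as a hit. The other new bond shows an N6-C8 distance of 2.38 Å. The forecast of 2.35 Å for N6-C8 turned out 0.03 Å too short, which counts as a hit. The finished ring has a C3-C9 distance of 1.42 Å at the product end of the path and an N6-C8 distance of 1.36 Å.

The electronic description comes in here. By bond order is meant the Wiberg bond order in the IAO basis, by charge the IAO charge, at B3LYP-D3(BJ)/def2-SVP. The atoms that close the ring are taken one at a time. The path has a charge of -0.19 e on C3 at the reactant end of the path, then a charge of -0.15 e on C3 at the transition state. The other end of partner A has a charge of -0.42 e on N6 at the reactant end of the path, then a charge of -0.35 e on N6 at the transition state. Partner B has a charge of -0.04 e on C9 at the reactant end of the path, then a charge of -0.06 e on C9 at the transition state. Its terminal carbon has a charge of -0.22 e on C8 at the reactant end of the path, then a charge of -0.22 e on C8 at the transition state. Within partner A the saddle point has an N7-N6 bond order of 1.49 and a C3-N7 bond order of 2.13, and within partner B it has a C9-C8 bond order of 2.62.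

How far the new bonds have come is the remaining question. The bond order of C3-C9 at the transition state, 0.24, and that of N6-C8, 0.22, are about the same. C3-C9 has made 18% of its change in bond order at the transition state, and N6-C8 has made 17% of its change in bond order. The two forming bonds have made 17% of their change in bond order on average. At the transition state, C3-C9 and N6-C8 are about equally far along, with a synchronicity of 0.96 at the transition state. The blind forecast that the transition state would be early holds: the transition state is early.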